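`N#C[C:4](C#N)=[CH:8][CH2:3][N:1]=[N+:2]=[N-:5]`

Two cyano groups sit on C4, and a double bond joins C4 to C8, which carries one hydrogen. Next to C8 stands the methylene carbon C3, and C3 bears the azide group through N1; the nitrogen chain runs N1, N2, N5, with N5 at its free end. The step as drawn is `N#C[C:4](C#N)=[CH:8][CH2:3][N:1]=[N+:2]=[N-:5]>>N#C[C:4](C#N)([CH:8]=[CH2:3])[N:5]=[N+:2]=[N-:1]`. The step drawn here, read from left to right, is a [3,3]-sigmatropic shift of an allylic azide (Winstein rearrangement). In the product the azide group hangs from C4 through N5, and C3 has become a methylene end. N5-C4 forms and N1-C3 breaks. C3-C8 rises to a double bond, and C8-C4 drops to a single bond.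

How high is the saddle point between these two structures? What happens to that height when the kind of energy changes, and from which zero is it counted? Where does the path end? The level is ωB97M-V/def2-TZVP//B3LYP-D3(BJ)/def2-SVP in the gas phase and the energies are given in electronic energy, unless something else is named; a barrier is counted from the reactant at its lowest located minimum. The calculation places the saddle point at a 35.2 kcal/mol barrier in electronic energy above the reactant at its lowest located minimum at ωB97M-V/def2-TZVP//B3LYP-D3(BJ)/def2-SVP in the gas phase. With zero-point energy included, the step faces a 33.4 kcal/mol barrier in electronic energy with zero-point energy above the reactant at its lowest located minimum at ωB97M-V/def2-TZVP//B3LYP-D3(BJ)/def2-SVP in the gas phase. As for this correction on its own, going from electronic energy to electronic energy with zero-point energy at B3LYP-D3(BJ)/def2-SVP in the gas phase lowers the barrier, counted from the reactant at its lowest located minimum, by 1.8 kcal/mol. The next kind of energy, enthalpy, brings a 33.1 kcal/mol barrier in enthalpy above the reactant at its lowest located minimum at ωB97M-V/def2-TZVP//B3LYP-D3(BJ)/def2-SVP in the gas phase. For the enthalpy correction on its own, going from electronic energy to enthalpy at B3LYP-D3(BJ)/def2-SVP in the gas phase lowers the barrier, counted from the reactant at its lowest located minimum, by 2.1 kcal/mol. Free energy in the harmonic treatment gives a 35.2 kcal/mol barrier in free energy (harmonic, 1 atm) above the reactant at its lowest located minimum at ωB97M-V/def2-TZVP//B3LYP-D3(BJ)/def2-SVP in the gas phase. Going from electronic energy to free energy (harmonic, 1 atm) at B3LYP-D3(BJ)/def2-SVP in the gas phase moves the barrier, counted from the reactant at its lowest located minimum, by 0.0 kcal/mol, which counts as about the same. Treating the low modes after Grimme leads to a 34.3 kcal/mol barrier in free energy (low modes after Grimme, 1 atm) above the reactant at its lowest located minimum at ωB97M-V/def2-TZVP//B3LYP-D3(BJ)/def2-SVP in the gas phase. Going from electronic energy to free energy (low modes after Grimme, 1 atm) at B3LYP-D3(BJ)/def2-SVP in the gas phase moves the barrier, counted from the reactant at its lowest located minimum, by 0.9 kcal/mol, which counts as about the same.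

The standard state of a free energy names the reference concentration at which each dissolved species is taken to be present. On that footing the harmonic treatment comes to a 35.2 kcal/mol barrier in free energy (harmonic, 1 M) above the reactant at its lowest located minimum at ωB97M-V/def2-TZVP//B3LYP-D3(BJ)/def2-SVP in the gas phase. The treatment of the low modes after Grimme arrives at a 34.3 kcal/mol barrier in free energy (low modes after Grimme, 1 M) above the reactant at its lowest located minimum at ωB97M-V/def2-TZVP//B3LYP-D3(BJ)/def2-SVP in the gas phase.

The zero of the count is a question of its own. One molecule takes part, so there is no pair of partners and no complex to count from. The barriers so far start from the zero named above. A separate starting point is the minimum at the reactant end of the path, the structure that the path itself reaches on that side. Counted from there, the step has a 35.2 kcal/mol barrier in electronic energy above the minimum at the reactant end of the path at ωB97M-V/def2-TZVP//B3LYP-D3(BJ)/def2-SVP in the gas phase.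

What remains is the end of the path. The step shows a 14.6 kcal/mol reaction energy in electronic energy between the minima at the two ends of the path at B3LYP-D3(BJ)/def2-SVP in the gas phase. The step has an 11.0 kcal/mol reaction energy in electronic energy between the minima at the two ends of the path at ωB97M-V/def2-TZVP//B3LYP-D3(BJ)/def2-SVP in the gas phase.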